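`C[C:8]#[N+:1][C-:4](C1OCCO1)[CH:6]=[CH2:7]>>C[C:8]1=[N:1][C:4](C2OCCO2)=[CH:6][CH2:7]1`

`CO[C-:4]([CH:6]=[CH2:7])[N+:1]#[C:8]C>>CO[C:4]1=[CH:6][CH2:7][C:8](C)=[N:1]1`

As drawn, from left to right, either reaction is a 1,5-electrocyclisation of a C-vinyl nitrile ylide.

The single change between the two structures is the group on C4: the 1,3-dioxolan-2-yl member carries a 1,3-dioxolan-2-yl group there, and the methoxy member carries a methoxy group. The first of these groups is a saturated five-membered ring with two oxygen atoms, attached through the ring carbon between them; the second is attached through its oxygen atom. The remainder is common to both reactants: a methyl group on C8, a triple bond C8-N1, a positive formal charge on N1, a negative formal charge on C4, and a vinyl group, C6 and C7, on C4. In both reactions one bond forms, C8-C7, between the two ends of the chain C7-C6-C4-N1-C8, and none breaks. In the same step C6-C7 drops to a single bond and C4-C6 rises to a double bond. C8-N1 is drawn double in the products, where N1 and C4 carry no formal charge. C4 stands at the middle of the chain, so the changed group is on neither atom of the new bond nor on a neighbour of one. Each product is a five-membered ring of one nitrogen and four carbon atoms, with two double bonds and one methylene group.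

For either member a barrier is the height above the reactant at its lowest located minimum; the level and the medium stay the same throughout: B3LYP-D3(BJ)/def2-SVP, in the gas phase; both kinds of energy rest on the geometries computed at B3LYP-D3(BJ)/def2-SVP, and the harmonic frequencies are computed there too; gaps of 1.0 kcal/mol or less are left uncalled; a free energy here means 298.15 K and an ideal gas at 1 atm for every molecule.

The barriers in electronic energy are 13.7 kcal/mol for the 1,3-dioxolan-2-yl member and 10.1 kcal/mol for the methoxy member: the methoxy member has the lower one, by 3.6 kcal/mol.

In free energy the barrier is 14.2 kcal/mol for the 1,3-dioxolan-2-yl member and 11.1 kcal/mol for the methoxy member: the two lie 3.1 kcal/mol apart, and the methoxy member has the lower barrier.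

With the change of the kind of energy the 1,3-dioxolan-2-yl member's barrier moves by +0.5 kcal/mol and the methoxy member's by +1.0 kcal/mol; the gap between the two, counted as the methoxy member's barrier less the 1,3-dioxolan-2-yl member's, changes from -3.6 kcal/mol to -3.1 kcal/mol, by 0.5 kcal/mol.

Taking the counted pairs of the class together, 112 pairs of 98 reactions, the median size of a barrier's move is 0.8 kcal/mol, that of a gap's move 0.4 kcal/mol; 1.1 kcal/mol or less holds for eight of ten gaps; of the 57 pairs whose gap is called in electronic energy, the order is kept in free energy by 43, turned round by 1 and too close to call for 13; this pair is one of those counted.

For a further pair of this class, the estimate of the gap in free energy is the gap in electronic energy, to within 1.1 kcal/mol in eight cases of ten; a barrier by itself moves by 0.8 kcal/mol in the median, at least twice as far as a gap (0.4 kcal/mol); these numbers leave aside how near the harmonic treatment comes to the truth.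

This pair's gap moves by 0.5 kcal/mol, within the 1.1 kcal/mol that eight of ten keep; the pair's order holds: the methoxy member has the lower barrier in electronic energy and in free energy.

How often such an estimate holds was counted on some computed cases of the class; for further cases it may hold less often.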